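`[Rh+2:4]<-1<-2<-3<-4([O:2]C(=[O:6])C)(<-[c-]5([c]1([c]2(C)[c]3(C)[c]54C)C)C)<-[n:5]1c(-c2[cH:3]ccnc2)cccc1C`

Start with what stays put. On both sides of the step, Rh4 holds the same carbon ring face-on, N5 of the methyl-bearing pyridine ring sits on the metal, and O2 stays attached to Rh4. A second pyridine ring hangs from the first in both drawings, joined by one carbon-carbon bond at the carbon next to N5. Here is the step: `[Rh+2:4]<-1<-2<-3<-4([O:2]C(=[O:6])C)(<-[c-]5([c]1([c]2(C)[c]3(C)[c]54C)C)C)<-[n:5]1c(-c2[cH:3]ccnc2)cccc1C>>[Rh+2:4]<-1<-2<-3<-4<-5([c:3]6ccncc6-c6cccc([n:5]65)C)(<-[O:2]=C([OH:6])C)<-[c]5(C)[c]1([c]4([c]3([c-]25C)C)C)C`. The origin of both geometries and energies is OrbMol v2, a neural network potential. What sits on the metal? In the starting complex Rh4 bears pentamethylcyclopentadienyl and acetate, and N5 completes the set. Look at the acetate: O2 holds the metal, while O6 stands free as its carbonyl oxygen. And C3? It is the ring carbon beside the link between the rings, still carrying H3, with the nitrogen of its own ring opposite it. Which atoms move? By the drawing, Rh4-C3 and H3-O6 form, and C3-H3 breaks. What happens here is a carbon-hydrogen cleavage at rhodium in which a bound carboxylate takes the hydrogen. Afterwards the drawing has a new ring of five members: Rh4, C3, the two linking carbons and N5. O2 now belongs to acetic acid, which stays on the metal through that oxygen, with the former H3 on O6.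

The drawing leaves the shape open, so ask it. How far does the metal reach toward C3 as the hydrogen travels? Rh4-C3 measures 2.25 Å in the transition structure, against 2.72 Å before the step and 2.03 Å after the step. And where is H3 at that moment? C3-H3 is 1.09 Å before the step and 1.33 Å at the saddle, and H3-O6 passes from 1.33 Å in the transition structure to 0.98 Å after the step. Does it travel in a line? At the transition state the angle C3-H3-O6 comes to 162°. Does the acetate let go of the metal? Rh4-O2 is 2.04 Å before the step, 2.10 Å at the transition state and 2.18 Å after the step. How does the new ring look as it closes? At the transition state the angle N5-Rh4-C3 is 77°, after the step 79°.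

Now the energies. OrbMol v2 was fitted to ωB97M-V/def2-TZVPD; a small network taught at this level on like steps corrected its electronic energies. What does the whole carry? The complex holds a single positive charge, and the counterion was left out. The zero is the first minimum, with gas-phase electronic energy. On that scale you meet a saddle point 7.1 kcal/mol above the start. The barrier rests on a single starting conformer. Which form is the start? The barrier starts from the form with a free carboxylate arm, not from the chelate. Where does the step end? The second minimum sits 9.8 kcal/mol below the first. From there you face a return barrier of 16.9 kcal/mol. One caution for you: the electronic energies hold no zero-point energy, while a hydrogen moves in this step. The earlier and later steps of the cycle were left out.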